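Take the reaction `C=[C:9](C)[CH:3](C)[C:6](O)(O)[NH2:2]>>C[CH:3]=[C:6](O)O.C=[C:9](C)[NH2:2]`, in which one molecule gives two. How high is the barrier, and what is the reaction energy? The answer is wanted in the following convention. Bond orders (Wiberg, IAO basis) and IAO charges are ours, at B3LYP-D3(BJ)/def2-SVP on the geometries of the RGD1 data set. The saddle point and the energies are that set's own: electronic energies at B3LYP-D3/TZVP in the gas phase, each side as the set optimised it, each molecule on its own. The set assigned the saddle point to this reaction with a trained classifier, and it reports no path followed from it at a DFT level.

What has to be known before any energy is named? Begin with the drawn structures. In the reactant, C3 is bonded to both C9 and C6, and C6 carries the amino nitrogen N2 beside two hydroxyl groups. In the products, N2 sits on C9, and C3 and C6 are joined by a double bond. So C9-N2 forms, C3-C9 breaks, C6-N2 breaks, and C6-C3 rises to a double bond. The reacting atoms C9, C3, C6 and N2 form a ring of four atoms at the transition state.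

How far has each bond come at the saddle point? On the new bond: C9-N2 has made 75% of its change in bond order at the transition state. On the two breaking bonds: C3-C9 has made 54% of its change in bond order, and C6-N2 has made 27% of its change in bond order. Where does that place the saddle point between the two sides? The computed bond orders say that the transition state is central.

How high is the climb? The calculation finds an 81.1 kcal/mol barrier above the reactant. What do the two products cost against the reactant? The computed answer is a 22.2 kcal/mol reaction energy. And the way back? For it the data set has a reverse barrier of 58.9 kcal/mol above the separate products.

In short: a barrier of 81.1 kcal/mol above the reactant at B3LYP-D3/TZVP; a reaction energy of 22.2 kcal/mol at B3LYP-D3/TZVP.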